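The starting ketone `C[C:6](=[O:5])[C@H:7](C(F)F)[SiH3:8]` carries a methyl group and the carbonyl oxygen O5 on C6. The neighbouring carbon C7 bears one hydrogen, a difluoromethyl group and the silyl group with Si8, and it is a stereocentre. Read along the drawing, Si8, C7, C6 and O5 form a chain that links the silicon to the oxygen. One path is drawn as `C[C:6](=[O:5])[C@H:7](C(F)F)[SiH3:8]>>C/[C:6]([O:5][SiH3:8])=[CH:7]\C(F)F` and the other as `C[C:6](=[O:5])[C@H:7](C(F)F)[SiH3:8]>>C/[C:6]([O:5][SiH3:8])=[CH:7]/C(F)F`. In each path Si8-O5 forms and Si8-C7 breaks, while C6-O5 drops to a single bond and C7-C6 rises to a double bond. The methyl group and the difluoromethyl group keep their bonds to the chain, and C7 keeps its hydrogen. What separates the two paths is the geometry of the new double bond. In the E-alkene `C/[C:6](=[CH:7]\C(F)F)[O:5][SiH3:8]` the difluoromethyl group on C7 stands cis to the methyl group on C6. In the Z-alkene `C/[C:6](=[CH:7]/C(F)F)[O:5][SiH3:8]` it stands cis to the silyloxy group on C6.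

From the structures alone, one would expect the answer to lie in what the difluoromethyl group meets as C7 flattens. The forecaster reasoned that the group would meet the three hydrogens of the methyl group on the E-alkene path, and that this contact would grow as C7 rehybridized. The forecaster pictured a single oxygen as its neighbour on the Z-alkene path, with the silicon lying clear of the group. It reasoned that the carbon-fluorine bonds could lean toward the electropositive silicon there and give slight electrostatic help. The forecaster thought that both effects would favour the Z-alkene path, and it expected that this path would have the lower barrier. The forecaster judged the difluoromethyl group not very large, and it expected that the gap between the two barriers would be limited.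

What follows is electronic energy at ωB97M-V/def2-TZVP on geometries from B3LYP-D3(BJ)/def2-SVP in the gas phase wherever nothing else is named, with each barrier counted from the reactant at its lowest located minimum. The blind forecast that the Z-alkene path would have the lower barrier does not hold: the barrier in electronic energy above the reactant at its lowest located minimum at ωB97M-V/def2-TZVP//B3LYP-D3(BJ)/def2-SVP in the gas phase on the E-alkene path, 26.5 kcal/mol, is lower than that on the Z-alkene path, 30.5 kcal/mol. As to the size of the separation, the blind forecast of 1.5 kcal/mol for the gap by which the Z-alkene path would lie below the other, both barriers taken in electronic energy above the reactant at its lowest located minimum at ωB97M-V/def2-TZVP//B3LYP-D3(BJ)/def2-SVP in the gas phase, came out 5.5 kcal/mol too large. Stated as one difference, the barrier in electronic energy above the reactant at its lowest located minimum at ωB97M-V/def2-TZVP//B3LYP-D3(BJ)/def2-SVP in the gas phase of the E-alkene path lies 4.0 kcal/mol below that of the Z-alkene path, and the E-alkene path is favoured over the Z-alkene path, of the paths computed.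

With the barriers in place, the question moves from how high to what distinguishes the two saddle points. Do the progress of the bonds or the charges on the reacting atoms set them apart? The bond orders are of Wiberg's kind, in the IAO basis and the charges are IAO charges, at B3LYP-D3(BJ)/def2-SVP. On the position along the path, the transition state is central in both paths. Turning to the reacting atoms in the two saddle points, the two paths are about the same in the mean share of their change in bond order that the two forming and breaking bonds have made, the charge on Si8, the charge on C7, the charge on O5 and the synchronicity, all at the transition state.

The next quantity to ask about is the energy of the two alkenes. Does the geometry of the double bond show up in the products? For the two sides of each reaction, the reaction energy in electronic energy between the separate, relaxed molecules of the two sides at ωB97M-V/def2-TZVP//B3LYP-D3(BJ)/def2-SVP in the gas phase on the Z-alkene path, -7.6 kcal/mol, and that on the E-alkene path, -7.0 kcal/mol, are about the same. Last stands the comparison on the optimised geometries themselves, where the barrier in electronic energy above the reactant at its lowest located minimum at B3LYP-D3(BJ)/def2-SVP in the gas phase on the Z-alkene path, 34.2 kcal/mol, is higher than that on the E-alkene path, 29.4 kcal/mol.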